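`[Au+:1]<-1(<-[P:3](C(C)C)(C(C)C)C(C)C)<-[C:4](C)#[C:2]1c1cc(ccc1[NH2:5])[C@@H]1NC(C(c2c1cc(C)cc2)(C)C)=O`

On both sides of the step the six-membered lactam ring stands untouched, with two methyl groups on one ring carbon and a fused benzene ring that bears a third methyl group, and P3 stays bonded to Au1. The lactam hangs from the aminophenyl ring through the ring carbon bonded to its nitrogen.

`[Au+:1]<-1(<-[P:3](C(C)C)(C(C)C)C(C)C)<-[C:4](C)#[C:2]1c1cc(ccc1[NH2:5])[C@@H]1NC(C(c2c1cc(C)cc2)(C)C)=O>>[Au:1](<-[P:3](C(C)C)(C(C)C)C(C)C)[C:2]1c2cc([C@@H]3NC(=O)C(C)(C)c4c3cc(cc4)C)ccc2[NH2+:5][C:4]=1C`

The step is the attack of an ortho heteroatom on an aryl alkyne bound to gold. At the start Au1 holds C2 and C4, the carbons of the triple bond; C4 carries a methyl group, C2 is bonded to the aryl ring, and the amino nitrogen N5 sits on the neighbouring ring carbon. OrbMol v2 (a neural network potential) yielded the structures and energies. The ligands of Au1 at the start include triisopropylphosphine. After the step C2, C4 and N5 belong to a five-membered ring with two carbons of the benzene ring, an indole frame whose nitrogen carries two hydrogens, and C4 keeps its methyl group while Au1 remains on C2. In the drawing C4-N5 forms while Au1-C4 breaks. The whole is a singly charged cation, taken without a counterion.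

How far does N5 stand from C4 when the system crosses the saddle point? At the saddle point C4-N5 is 2.31 Å, after the step 1.53 Å. Has the metal already let go of C4 by then? Au1-C4 is 2.29 Å before the step, 2.87 Å at the transition state and 3.16 Å after the step. Does Au1 tighten its hold on C2 meanwhile? Au1-C2 runs from 2.28 Å through 2.11 Å in the transition state to 2.07 Å. Has the triple bond stretched at the crossing? C2-C4 reads 1.26 Å in the transition structure, against 1.23 Å before the step and 1.33 Å after the step. How far has the methyl-bearing end swung open around C2? The angle Au1-C2-C4 reads 114° in the transition state, against 75° before the step and 135° after the step. Does the metal keep its line of ligands once C4 has gone? The angle P3-Au1-C2 is 168° at the transition state and 169° after the step.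

What does this passage cost, and where does it end? OrbMol v2 imitates ωB97M-V/def2-TZVPD, and a small network trained at that level on similar steps corrected the electronic energies. The electronic energies hold no zero-point energy. Values are gas-phase electronic energy, measured from the starting form. The step has to cross a 15.0 kcal/mol barrier. The barrier belongs to a single initial conformer. The second minimum sits 3.2 kcal/mol below the first. The other steps of the cycle were not calculated.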